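I start with the drawing. `[CH:1]#[N+:9][NH-:4].C[C:8]#[C:2]c1ccccc1Cl>>C[c:8]1[nH:4][n:9][cH:1][c:2]1-c1ccccc1Cl`

On the left I see a chain of three atoms. C1 carries one hydrogen and nothing else. N9 sits in the middle with a positive formal charge. N4 sits at the other end with one hydrogen and a negative formal charge. The partner is an alkyne with different groups on its two carbons: C8 bears a methyl group, and C2 bears a phenyl ring with a chlorine on the ring carbon next to the point of attachment.

As drawn, from left to right, this step is a 1,3-dipolar cycloaddition of a nitrile imine to an alkyne.

I read off the new connections. Two bonds form: C1-C2 and N4-C8. The product is a ring of five atoms, running N9, C1, C2, C8, N4, and it has no formal charges. The methyl group stays on C8 and the aryl ring stays on C2. At the saddle point the reacting atoms form a ring of five atoms.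

The saddle point and the minima on both sides were optimised at B3LYP-D3(BJ)/def2-SVP. Every other level here is a single point on those geometries. So I have open questions. How high is the barrier at the level of the geometry? What does each single point give? How far apart do the numbers lie, and in which direction? What does the dispersion term contribute?

The setting, unless another is named: electronic energy, B3LYP-D3(BJ)/def2-SVP, the gas phase, with a barrier measured from the separated molecules.

I begin at the level of the geometry, where the calculation has a barrier that comes to 7.7 kcal/mol above the separated molecules, in electronic energy at B3LYP-D3(BJ)/def2-SVP in the gas phase. Now the single points, one by one. The first brings a barrier that comes to 13.4 kcal/mol above the separated molecules, in electronic energy at B3LYP/6-31G(d)//B3LYP-D3(BJ)/def2-SVP in the gas phase. Keeping the same structures, I turn to the next and find a barrier that comes to 14.4 kcal/mol above the separated molecules, in electronic energy at B3LYP/def2-SVP//B3LYP-D3(BJ)/def2-SVP in the gas phase. The third single point brings a barrier that comes to 12.8 kcal/mol above the separated molecules, in electronic energy at ωB97X-D/def2-TZVP//B3LYP-D3(BJ)/def2-SVP in the gas phase.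

Now the other end of the step, the product against the reactants. The level of the geometry has a reaction energy of -106.9 kcal/mol between the separate, relaxed molecules of the two sides, in electronic energy at B3LYP-D3(BJ)/def2-SVP in the gas phase. I take the single points in the same order. The first has a reaction energy of -99.5 kcal/mol between the separate, relaxed molecules of the two sides, in electronic energy at B3LYP/6-31G(d)//B3LYP-D3(BJ)/def2-SVP in the gas phase. The second has a reaction energy of -99.4 kcal/mol between the separate, relaxed molecules of the two sides, in electronic energy at B3LYP/def2-SVP//B3LYP-D3(BJ)/def2-SVP in the gas phase. The third has a reaction energy of -107.8 kcal/mol between the separate, relaxed molecules of the two sides, in electronic energy at ωB97X-D/def2-TZVP//B3LYP-D3(BJ)/def2-SVP in the gas phase.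

That leaves the distances between the barriers, and I measure each one from the level of the geometry. Set against B3LYP-D3(BJ)/def2-SVP, B3LYP/6-31G(d)//B3LYP-D3(BJ)/def2-SVP raises the barrier, counted from the separated molecules, by 5.7 kcal/mol; both barriers are in electronic energy in the gas phase. I go on to the third single point. Set against B3LYP-D3(BJ)/def2-SVP, ωB97X-D/def2-TZVP//B3LYP-D3(BJ)/def2-SVP raises the barrier, counted from the separated molecules, by 5.1 kcal/mol; both barriers are in electronic energy in the gas phase. One question remains, the dispersion term. At B3LYP-D3(BJ)/def2-SVP, in electronic energy, the D3(BJ) dispersion term lowers the barrier, counted from the separated molecules, by 6.7 kcal/mol.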